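`FC(F)(F)[C:8]1=[C:9](c2ccccc2)[O:7][C:6](=[O:1])[C:5]1=[O:10]`

The reaction as drawn carries a phenyl group on C9 and a trifluoromethyl group on the adjacent C8: `FC(F)(F)[C:8]1=[C:9](c2ccccc2)[O:7][C:6](=[O:1])[C:5]1=[O:10]>>[O+:1]#[C-:6].FC(F)(F)[C:8]([C:9](c1ccccc1)=[O:7])=[C:5]=[O:10]`. The step drawn here, read from left to right, is a loss of carbon monoxide from a furan-2,3-dione to an alpha-oxoketene.

The reactant holds a ring of five atoms, four carbons and one oxygen. Going round it, O7 is bonded to C9 and to C6, C6 is bonded to C5, C5 is bonded to C8, and a double bond joins C8 to C9, the one carbon-carbon double bond of the ring. C6 and C5 are adjacent carbonyl carbons. C6 bears O1 and is bonded to the ring oxygen O7, which makes it the carbonyl carbon of a cyclic ester. C5 bears O10 and stands between C6 and C8, which makes it a ketone carbon. No ring atom carries a hydrogen. The three fluorines and the phenyl ring lie outside the list of changing bonds.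

Two bonds of the ring break in this step: O7-C6 and C6-C5. These are both of the ring bonds at C6, so C6 leaves with O1, and C6-O1, a double bond in the reactant, is drawn as the triple bond of carbon monoxide. The remaining atoms form an open chain. O7-C9 rises to a double bond, and C9 now bears the phenyl group and O7 as a ketone. C8-C9 drops to a single bond and C5-C8 rises to a double bond, and C8 now bears the trifluoromethyl group and C9, with C5 at the ketene carbon bearing O10.

Both barriers are electronic energies in the gas phase, counted from the reactant at its lowest located minimum, on geometries from B3LYP-D3(BJ)/def2-SVP. At M06-2X/def2-TZVP this step's barrier is 31.0 kcal/mol, at ωB97M-V/def2-TZVP 29.7 kcal/mol: a move by -1.3 kcal/mol. The 219 steps of its class computed alike show -1.0 kcal/mol in the median for that change, eight of ten between -1.5 kcal/mol and -0.4 kcal/mol: this step lies inside that span. The barrier at M06-2X/def2-TZVP with the class's median added came within 0.6 kcal/mol of the barrier at ωB97M-V/def2-TZVP in eight of ten or more of these steps: allow for as much on a next step of the class. For this step the sum is 30.0 kcal/mol and the barrier at ωB97M-V/def2-TZVP 29.7 kcal/mol: 0.3 kcal/mol apart, within the allowance.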